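The bonds to be made and broken can be read by their atom labels from the reaction as drawn: `O=Cc1cccc([C:6]#[N+:5][S-:1])c1.Br[C:7]#[CH:4]>>O=Cc1cccc(-[c:6]2[n:5][s:1][c:7](Br)[cH:4]2)c1`. Two bonds form, C6-C4 and S1-C7, and each joins one reactant to the other. No bond breaks outright. C6-N5 and C4-C7, each drawn as a triple bond in its reactant, remain bonds between the same atoms and end as ring bonds of the product.

One reactant is `O=Cc1cccc([C:6]#[N+:5][S-:1])c1`, a nitrile sulfide attached to a benzene ring. Its reacting chain runs C6, N5, S1. C6 carries the benzene ring and is triply bonded to N5; N5 bears the formal positive charge and S1, at the open end of the chain, the formal negative charge. The benzene ring also carries a formyl group, meta to the ring carbon that holds C6. The other reactant is `[CH:4]#[C:7]Br`, bromoacetylene, a terminal alkyne. C7 carries the bromine and C4 the hydrogen.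

The product is `O=Cc1cccc(-[c:6]2[cH:4][c:7](Br)[s:1][n:5]2)c1`, an isothiazole with a bromine and an aryl group as its two substituents. Its heterocycle is a five-membered ring. The ring runs S1, N5, C6, C4, C7 and back to S1, and the nitrogen-sulfur bond of the nitrile sulfide survives as one of its sides. The bromine stays on C7, next to S1. The hydrogen stays on C4, between C6 and C7. The benzene ring stays on C6, next to N5, and its formyl group keeps its meta position, outside all the bonds that change.

For this reaction's class there is a card, counted over 41 reactions that we computed ourselves; as drawn, each is a 1,3-dipolar cycloaddition of a nitrile sulfide to an alkyne, and each has a path that joins its two ends; all of them are computed here along the path that bonds the substituted carbon of the alkyne to the sulfur end of the dipole, and pair a nitrile sulfide with a terminal alkyne; the card was counted without this reaction, of which the same holds. A barrier counts from the separated molecules; all energies are electronic, at ωB97M-V/def2-TZVP//B3LYP-D3(BJ)/def2-SVP in the gas phase. The card's barriers have a median of 8.4 kcal/mol, which is the card's estimate for this reaction; eight of ten lie between 5.6 kcal/mol and 11.5 kcal/mol. How far such an estimate carries, the members show: left out in turn and given the median of the others, they are missed by 1.9 kcal/mol on the mean; for 44% of them the estimate lies within two kcal/mol. This reaction's calculated barrier is 11.8 kcal/mol. Against the card's middle eight tenths this barrier lies over the span's upper end. The estimate is 3.4 kcal/mol too low; this miss is larger than the card's mean error, 1.9 kcal/mol. At the saddle point, C6-C4: between 2.16 Å and 2.36 Å in eight of ten of the card's reactions, 2.24 Å in their median, which is the estimate, 2.33 Å in the calculation, 0.09 Å apart; S1-C7: between 2.71 Å and 3.32 Å in eight of ten of the card's reactions, 2.85 Å in their median, which is the estimate, 2.78 Å in the calculation, 0.07 Å apart. Of the two forming bonds, estimate and calculation have the same one as the longer: S1-C7. By how far its bonds have changed, this is an early transition state.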